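Nothing here goes on trust, and the drawings come ahead of every claim: the first reaction is `[NH:12]=[CH2:6].[H]/N=[C:10](O)/[CH:8]=N/[H]>>[H]/N=[C:10](\O)[CH2:6][NH:12]/[CH:8]=N\[H]`, and the second reaction is `O[CH2:1]O.OC[CH:3]=[O:4]>>OC[CH:3]([OH:4])[CH:1](O)O`. Read each one atom by atom, and ask of every bond whether it stands on both sides of the arrow. A claim about what happens earns its place by being visible in the structures, and a number can wait until the structures have been read to the end.

Start with the first reaction. One partner is methanimine, `[NH:12]=[CH2:6]`: a carbon, C6, that carries two hydrogens and is joined by a double bond to the nitrogen N12, which carries one hydrogen. The other partner is `[H]/N=[C:10](O)/[CH:8]=N/[H]`, a chain of two carbons. C10 bears a hydroxyl group and a double bond to a nitrogen that carries one hydrogen. C8 bears one hydrogen and a double bond to another nitrogen, which also carries one hydrogen. A single bond, C10-C8, joins the two carbons.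

Now go to the product, `[H]/N=[C:10](\O)[CH2:6][NH:12]/[CH:8]=N\[H]`, and walk along its chain. C10 is joined to C6, C6 to N12, and N12 to C8. The two carbons that were neighbours at the start now have the pair from methanimine standing between them. The walk names four changes. C6-C10 forms, which puts a new bond on the methylene carbon. N12-C8 forms, which gives C8 a second nitrogen. C10-C8 breaks, and the two-carbon chain of the start is gone. C6-N12 drops to a single bond.

Check the hydrogens too, atom by atom. Each one in the product stands on the atom that carried it in the reactants, and the hydroxyl group and the double bonds to the two outer nitrogens are there at the end as at the start. What is new at the end is a carbon, C8, with two nitrogens on it, and a chain of four atoms, C10, C6, N12 and C8. In the transition state the reacting atoms C6, N12, C8 and C10 form a ring of four atoms, all of them heavy atoms. Going round it, each neighbouring pair is one of the four bonds just named.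

Each barrier is counted from the separated molecules; all stand at ωB97M-V/def2-TZVP on geometries from B3LYP-D3(BJ)/def2-SVP in the gas phase. Temperature 298.15 K; zero-point and thermal terms from a frequency calculation at B3LYP-D3(BJ)/def2-SVP. The barrier of the first reaction, kind by kind, in kcal/mol: 75.1 (electronic energy), 75.4 (with zero-point energy), 74.3 (enthalpy), 87.1 (free energy, harmonic, 1 atm), 85.3 (free energy, low modes after Grimme, 1 M).

The second reaction begins from quite different molecules. One partner is methanediol, `O[CH2:1]O`: the carbon C1 carries two hydroxyl groups and two hydrogens, and one of those hydrogens is named H1. The other partner is glycolaldehyde, `OC[CH:3]=[O:4]`: an aldehyde carbon, C3, with its double bond to O4, joined to a carbon that bears a hydroxyl group.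

The product, `OC[CH:3]([OH:4])[CH:1](O)O`, repays the same walk. C1 now stands bonded to C3, still carries its two hydroxyl groups, and has one hydrogen left. The former H1 now sits on O4, and the aldehyde carbon bears a hydroxyl group. Again the walk names four changes. C1-C3 forms, a new bond between carbons. H1-O4 forms, and a new hydroxyl group stands on C3. C1-H1 breaks, and H1 leaves the carbon that held it. C3-O4 drops to a single bond. What is there at the end that was absent at the start is a chain of three carbons carrying four hydroxyl groups, and the aldehyde group is gone. In the transition state the reacting atoms C1, H1, O4 and C3 form a ring of four atoms.

Now hold the two accounts against each other, reading the drawings alone. In each reaction a new carbon-carbon bond appears, a double bond from carbon to a heavier neighbour ends as a single bond, and four reacting atoms make up the ring. The bond that goes is of another sort in each: one between carbons in the first reaction, one from carbon to hydrogen in the second. The atoms differ as well: the first reaction carries three nitrogens and one oxygen, the second oxygens and no nitrogen. Bonds to hydrogen in the first reaction sit on C6, N12 and C8, on the two outer nitrogens and on the hydroxyl oxygen. Bonds to hydrogen in the second reaction sit on C1, on C3, on the carbon next to C3 and on the hydroxyl oxygens.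

For the second reaction, in kcal/mol: 76.0 in electronic energy, 75.0 with zero-point energy, 74.1 as an enthalpy, 86.8 as a free energy (harmonic, 1 atm), 85.1 as a free energy (low modes after Grimme, 1 M). At 298.15 K a move of the standard state from 1 atm to 1 M takes 1.9 kcal/mol (RT ln 24.46) off both free-energy barriers: two molecules become one saddle point in each reaction. The low modes' treatment after Grimme moves the first reaction's barrier by about +0.1 and the second's by about +0.3 kcal/mol in the last step, apart from the standard state.

Lay the two drawings side by side again, and a sceptic starts with the atoms at the changing bonds: one or more of the bonds that form or break in the second reaction end at a hydrogen atom, in the first reaction none does; both start from two molecules and end as one; the two are paired because their electronic barriers lie within 5.0 kcal/mol, their heavy atoms within three, they share no molecule and are not of one class. In electronic energy and in free energy (low modes after Grimme, 1 M) alike the two barriers lie within 1.0 kcal/mol of each other. Zero-point energy gives +1.3, the step to enthalpy -0.2, the step to free energy +0.1 and the last step -0.1 kcal/mol to the first reaction's barrier less the second's: in sum +1.1 kcal/mol, from -0.9 kcal/mol in electronic energy to +0.2 kcal/mol in free energy (low modes after Grimme, 1 M); a plus raises the first reaction's barrier against the second's. The largest of the four parts is that of zero-point energy; among pairs of this kind (a hydrogen at the changing bonds in one reaction alone; both from two molecules to one) chosen as this one is, computed alike, in which one step leads at all, it is that step in 57 of every 100. Zero-point energy shifts the second reaction's barrier by -1.0 and the first reaction's by +0.3 kcal/mol; the lower of the two steps is the second reaction's.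

In the drawing of the second reaction, C1-H1 breaks at the carbon of methanediol that carries the two hydroxyl groups. Counted off the drawings, the first reaction has seven bonds to hydrogen at its start and the second eight. The first reaction has seven modes above 2,500 cm-1 in the two separate molecules and seven at the saddle point; the second has eight and seven; in both the first count equals the number of bonds to hydrogen atoms; the second reaction has one such mode fewer at its saddle point and one bond to hydrogen that breaks, C1-H1; the first reaction has none fewer and none that breaks. The first reaction's zero-point step has -0.6 from the modes above 2,500 cm-1 and +0.9 kcal/mol from all other modes together, the second's -4.5 and +3.5 kcal/mol: the part of the modes above 2,500 cm-1 is the lower in the second reaction. As in 67 of 100 pairs of this kind, the reaction with a hydrogen among the atoms whose bonds form or break has the lower zero-point step; this share is counted over all pairs of the kind, and asks only which zero-point step is the lower. The modes above 2,500 cm-1 are the stretches of the bonds to hydrogen; in the second reaction the hydrogen whose bond breaks has no such stretch at the saddle point, and that stretch's zero-point energy comes off the barrier; all other modes together close again 2.6 kcal/mol of the gap of 3.9 kcal/mol that the modes above 2,500 cm-1 put between the two zero-point steps.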